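`C=[C:2]([C:1]#[N:6])[C:7](C)=O`

Two bonds carry this step. C7-N6 forms and C7-C2 breaks, so the acetyl carbon C7 leaves the carbon atom C2 and ends on the nitrogen atom N6 of the cyano group. The whole change is `C=[C:2]([C:1]#[N:6])[C:7](C)=O>>C=[C:2]=[C:1]=[N:6][C:7](C)=O`.

What does the rest of the skeleton do meanwhile? In the reactant `C=[C:2]([C:1]#[N:6])[C:7](C)=O`, C2 holds a methylene end by a double bond, the cyano carbon C1 by a single bond and C7 by another. In the product `C=[C:2]=[C:1]=[N:6][C:7](C)=O`, C2 has given up C7. C2-C1 rises to a double bond. C1-N6 drops to a double bond from the triple bond of the cyano group. The product is drawn as a chain of cumulated double bonds that runs from the methylene end through C2 and C1 to N6, with the acetyl group on N6.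

Which atoms have to come close for this? C7 is attached to C2, C2 to C1 and C1 to N6, and the new bond joins N6 to C7. At the saddle point the reacting atoms C7, C2, C1 and N6 form a ring of four atoms.

Where do the geometries come from? The saddle point and the minima on both sides of it were optimised at B3LYP-D3(BJ)/def2-SVP in the gas phase. Every other level enters as a single point on those structures.

How high is the barrier for moving the acetyl group, and how does the number differ from one level to another? A convention comes before any energy: what follows is electronic energy at B3LYP-D3(BJ)/def2-SVP in the gas phase wherever nothing else is named, with each barrier counted from the minimum at the reactant end of the path.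

For the climb from the reactant to the four-membered saddle point, with the saddle point and the minima on both sides kept as optimised at B3LYP-D3(BJ)/def2-SVP, the barrier in electronic energy above the minimum at the reactant end of the path in the gas phase comes to 78.0 kcal/mol at B3LYP-D3(BJ)/def2-SVP, 77.9 kcal/mol at B3LYP/def2-SVP, 79.3 kcal/mol at M06-2X/def2-TZVP and 80.2 kcal/mol at ωB97M-V/def2-TZVP.

And the energy of the cumulated product against the reactant? The geometry's own level yields a reaction energy of 31.8 kcal/mol in electronic energy between the minima at the two ends of the path at B3LYP-D3(BJ)/def2-SVP in the gas phase. Next to it stands a reaction energy of 30.0 kcal/mol in electronic energy between the minima at the two ends of the path at B3LYP/def2-SVP//B3LYP-D3(BJ)/def2-SVP in the gas phase. The two remaining levels are taken in turn, beginning with a reaction energy of 35.9 kcal/mol in electronic energy between the minima at the two ends of the path at M06-2X/def2-TZVP//B3LYP-D3(BJ)/def2-SVP in the gas phase. The list closes with a reaction energy of 37.6 kcal/mol in electronic energy between the minima at the two ends of the path at ωB97M-V/def2-TZVP//B3LYP-D3(BJ)/def2-SVP in the gas phase.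

What is each shift of the barrier against the geometry's own level? In the same order of levels, going from B3LYP-D3(BJ)/def2-SVP to B3LYP/def2-SVP//B3LYP-D3(BJ)/def2-SVP, in electronic energy in the gas phase, moves the barrier, counted from the minimum at the reactant end of the path, by 0.0 kcal/mol, which counts as about the same. For the next level, going from B3LYP-D3(BJ)/def2-SVP to M06-2X/def2-TZVP//B3LYP-D3(BJ)/def2-SVP, in electronic energy in the gas phase, raises the barrier, counted from the minimum at the reactant end of the path, by 1.3 kcal/mol. Finally, going from B3LYP-D3(BJ)/def2-SVP to ωB97M-V/def2-TZVP//B3LYP-D3(BJ)/def2-SVP, in electronic energy in the gas phase, raises the barrier, counted from the minimum at the reactant end of the path, by 2.2 kcal/mol.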